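Question: for the shift of the cyano group from carbon to oxygen in `C[C:9](=[O:4])[C@@H:6](C)[C:2]#N`, giving `C/[C:9]([O:4][C:2]#N)=[CH:6]\C`, how high is the barrier, and what does the transition state look like?

The forecaster thought at once of a shift of the cyano group from the alpha carbon to the carbonyl oxygen. It pictured the cyano carbon bridging these two atoms at the transition state. The forecaster judged the cyano group a good migrating group. It reasoned that the cyano carbon would take up charge from the oxygen lone pair while the alpha carbon would keep some negative character. The forecaster argued that a four-centre shift of this kind should nevertheless be costly, since the carbon-carbon bond to be given up was thought to be strong and the arrangement should be tight. A high barrier was therefore expected. For the geometry, the forecaster expected both partial bonds to be long and roughly balanced, and it concluded that the transition state would be central.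

The drawn structures say this much. In the reactant C2 is bonded to C6, which also bears a hydrogen and a methyl group, and C9 bears O4 and a methyl group. Between reactant and product C2-O4 forms and C6-C2 breaks. C6-C9 rises to a double bond, and C9-O4 drops to a single bond. The product is one molecule.

The energies at B97-D3/def2-mSVP are electronic energies in the gas phase, each side as the set optimised it: the energies and the saddle point come from the data set of Grambow, Pattanaik and Green, which checked that the motion of the imaginary mode fits the bonds that change and reports no path followed down from the saddle point. Ours, at B3LYP-D3(BJ)/def2-SVP on the set's geometries, are the bond orders (Wiberg, IAO basis), the IAO charges and any energy named at that level.

The reacting atoms C2, C6, C9 and O4 form a ring of four atoms at the saddle point. The breaking bond comes up for inspection now. The optimised reactant has C6-C2 measuring 1.47 Å in the reactant, and the saddle point has C6-C2 measuring 1.89 Å at the transition state. The forecast of 2.00 Å for C6-C2 is 0.11 Å longer than the calculated value and counts as a hit. Now the new bond to oxygen. In the computed saddle point one finds C2-O4 measuring 1.51 Å, to be set beside C2-O4 measuring 1.30 Å in the product. On this length, the blind forecast of 1.90 Å for C2-O4 at the transition state is 0.39 Å longer than the calculated value.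

The bond orders describe the same picture. The calculation assigns a bond order of 0.77 for C2-O4 and a bond order of 0.51 for C6-C2. The two bonds of the ring that only change their order show a bond order of 1.30 for C6-C9 and a bond order of 1.30 for C9-O4. Expressed as shares, C2-O4 has made 65% of its change in bond order, and C6-C2 has made 52% of its change in bond order. The two forming and breaking bonds have made 59% of their change in bond order on average. As to the position of the saddle point, the blind forecast that the transition state would be central holds: the transition state is central.

The charges on the migrating carbon and on oxygen can be set side by side. The calculation has C2 with a charge of 0.12 e in the reactant and C2 with a charge of 0.20 e at the transition state. For the oxygen it has O4 with a charge of -0.38 e in the reactant and O4 with a charge of -0.27 e at the transition state. On these numbers the guess that the cyano carbon would take up charge does not hold: O4 loses some negative charge, but C2 becomes more positive.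

The energies remain. The two sides are separated by a 25.8 kcal/mol reaction energy. The way back has a 52.3 kcal/mol reverse barrier above the product. In the forward direction the computed result is a 78.1 kcal/mol barrier above the reactant. The blind forecast of 45.0 kcal/mol for the barrier lies 33.1 kcal/mol under the calculated value.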